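Bonds to be made in `CO[C:9](C)=[C:1]=O.C[CH:3]=[O:6]>>CO[C@@:9]1(C)[C:1](=O)[O:6][C@@H:3]1C`: C9-C3 and C1-O6. Bonds to be broken outright: none. C9-C1 drops to a single bond, and C3-O6 drops to a single bond. As drawn, from left to right, this step is a [2+2] cycloaddition of a ketene with a carbonyl compound to a beta-lactone.

The ketene partner is `CO[C:9](C)=[C:1]=O`. C1 is its central carbon: double-bonded to C9 on one side and to its own oxygen on the other, with no further substituent. C9 is the end carbon and bears two groups, a methoxy group and a methyl group, with no hydrogen on it. The aldehyde partner is `C[CH:3]=[O:6]`. C3 carries a methyl group and one hydrogen and is double-bonded to O6, and O6 has no other neighbour.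

Each molecule brings two neighbouring atoms to the reaction: C9 and C1 from the ketene, C3 and O6 from the aldehyde. The pairing is carbon to carbon at C9 and C3, and carbon to oxygen at C1 and O6. The oxygen on C1 carries no label, and the carbon-oxygen double bond there is drawn on both sides. The methoxy group, both methyl groups and the hydrogen on C3 keep their bonds as drawn. The two molecules simply add: nothing leaves, and no drawn species has a formal charge.

New in `CO[C@@:9]1(C)[C:1](=O)[O:6][C@@H:3]1C` is a four-membered ring of C9, C1, O6 and C3. C1 is now a ring carbonyl carbon bonded to O6, C9 keeps its methoxy and methyl groups as a carbon with four carbon or oxygen neighbours, and C3 keeps its methyl group and hydrogen. C9 and C3 are both drawn as stereocentres with defined configuration. The geometries come from B3LYP-D3(BJ)/def2-SVP; the barriers, electronic energies in the gas phase, count from the separated molecules. The barrier of this step: 10.8 kcal/mol at B3LYP-D3(BJ)/def2-SVP; 14.3 kcal/mol at B3LYP-D3(BJ)/def2-TZVP; the move, +3.5 kcal/mol. Among the 357 steps of its class computed alike the median move is +3.0 kcal/mol; between +2.2 kcal/mol and +4.1 kcal/mol lie eight of ten: this step lies inside that span. The barrier at B3LYP-D3(BJ)/def2-SVP with the class's median added came within 1.1 kcal/mol of the barrier at B3LYP-D3(BJ)/def2-TZVP in eight of ten or more of these steps: allow for as much on a next step of the class. Held against this step: the sum, 13.8 kcal/mol, lies 0.5 kcal/mol from the barrier at B3LYP-D3(BJ)/def2-TZVP, 14.3 kcal/mol: inside the allowance.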